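What the forecaster could see in this case were the two structures, the bonds that change, the level of theory and the medium; what it could not see was any number from the calculation. The reaction as drawn is `CC[CH:7]=[O:5].C=[C:3]([NH2:9])[CH2:4]C>>CC[CH:7]([OH:5])[CH2:4]C.C=[C:3]=[NH:9]`. Partner A is `C=[C:3]([NH2:9])[CH2:4]C`, which bears C3, C4, H9 and N9, and partner B is `CC[CH:7]=[O:5]`, which bears O5 and C7. In partner A, C3 carries the amino group on N9, a terminal methylene through its double bond, and an ethyl group attached through C4. In partner B, C7 is the carbonyl carbon, double bonded to O5. The reacting atoms C4, C3, N9, H9, O5 and C7 form a ring of six atoms at the transition state. Two bonds form and two break: C4-C7 and H9-O5 form, while C3-C4 and N9-H9 break. C3-N9 rises to a double bond and C7-O5 drops to a single bond.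

The forecaster mistakenly pictured the step as a hydrogen-transfer ene reaction with a saturated carbon migrating in place of the hydrogen; the step as drawn is a double group transfer, in which that carbon and the hydrogen both migrate. It reasoned that such an alkyl migration would be intrinsically expensive, since a tetrahedral carbon should form a poor three-center arrangement. The forecaster argued that help from the amino group would fail to make up for the loss of a strong carbon-carbon bond. The forecaster inferred a figure for the barrier from these costs. The forecaster assumed that the products would lie above the reactants, so the transition state should sit late. The forecaster guessed that the migrating hydrogen would stand nearer O5 than N9 at the saddle point, and it put a distance on each of these two contacts.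

The calculation locates a saddle point with a single imaginary frequency of 1235i cm-1. The path runs in one stage. H9-O5 makes up 49% of the stretching of the four forming and breaking bonds in the imaginary mode, and N9-H9 makes up 49% of the stretching of the four forming and breaking bonds in the imaginary mode. C4-C7 makes up 1% of the stretching of the four forming and breaking bonds in the imaginary mode, and C3-C4 makes up 1% of the stretching of the four forming and breaking bonds in the imaginary mode.

How high is the step? Unless something else is named, an energy here is an electronic energy at ωB97M-V/def2-TZVP on geometries from B3LYP-D3(BJ)/def2-SVP in the gas phase, and a barrier is counted from the separated molecules. The barrier in electronic energy above the separated molecules in the gas phase, always with the saddle point and the minima on both sides as optimised at B3LYP-D3(BJ)/def2-SVP, comes to 80.8 kcal/mol at B3LYP-D3(BJ)/def2-SVP, 86.1 kcal/mol at M06-2X/def2-TZVP and 88.8 kcal/mol at ωB97M-V/def2-TZVP. The blind forecast of 52.0 kcal/mol for the barrier in electronic energy above the separated molecules at ωB97M-V/def2-TZVP//B3LYP-D3(BJ)/def2-SVP in the gas phase was 36.8 kcal/mol too low. The step as drawn carries a reaction energy of 16.3 kcal/mol in electronic energy between the separate, relaxed molecules of the two sides at ωB97M-V/def2-TZVP//B3LYP-D3(BJ)/def2-SVP in the gas phase. Taking the saddle point apart into its two partners, the calculation needs 105.8 kcal/mol of electronic energy to distort partner A into its transition-state shape at B3LYP-D3(BJ)/def2-SVP in the gas phase. Partner B requires 16.9 kcal/mol of electronic energy to distort partner B into its transition-state shape at B3LYP-D3(BJ)/def2-SVP in the gas phase. The two partners then meet with an electronic interaction energy of -42.0 kcal/mol between the two distorted partners at the transition state at B3LYP-D3(BJ)/def2-SVP in the gas phase.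

What does the geometry look like around the migrating hydrogen? The optimised saddle point has an H9-O5 distance of 1.19 Å at the transition state, against an H9-O5 distance of 0.98 Å at the product end of the path. The blind forecast of 1.20 Å for H9-O5 at the transition state was 0.01 Å too long, which counts as a hit. On the other side of the hydrogen, the structure has an N9-H9 distance of 1.26 Å, against an N9-H9 distance of 1.02 Å at the reactant end of the path. The blind forecast of 1.30 Å for N9-H9 at the transition state was 0.04 Å too long, which counts as a hit. The two carbon-carbon contacts come to a C4-C7 distance of 2.12 Å and a C3-C4 distance of 2.19 Å.

How far has each bond come? By bond order is meant the Wiberg bond order in the IAO basis, by charge the IAO charge, at B3LYP-D3(BJ)/def2-SVP. Around the hydrogen, the saddle point has H9-O5 with a bond order of 0.43 at the transition state and N9-H9 with a bond order of 0.45. Among the carbon-carbon contacts, it has C4-C7 with a bond order of 0.48 and C3-C4 with a bond order of 0.36. The two remaining bonds stand at C3-N9 with a bond order of 1.58 and C7-O5 with a bond order of 1.34. Across the ring, partner A has given up 0.16 e of charge at the transition state, and partner B has taken up 0.16 e of charge at the transition state. C4-C7 has made 48% of its change in bond order at the transition state, and C3-C4 has made 64% of its change in bond order. H9-O5 has made 53% of its change in bond order, and N9-H9 has made 54% of its change in bond order. The four forming and breaking bonds have made 55% of their change in bond order on average. The blind forecast that the transition state would be late does not hold: this is a central transition state.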